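`C[C:2]1([OH:6])C(O)[C:4](=[O:7])O[CH2:3]1`

Six atoms, C2, C3, C4, O7, H6 and O6, make up the ring in which the bonds change at the saddle point of the step `C[C:2]1([OH:6])C(O)[C:4](=[O:7])O[CH2:3]1>>C[C:2](C(O)[C:4]1([OH:7])O[CH2:3]1)=[O:6]`. Sorted by what happens to the bonds, this step stands with steps that start from one molecule, from two public data sets, recomputed at one level, in which likewise a carbon-carbon bond forms, a hydrogen-oxygen bond forms, a carbon-carbon bond breaks, a hydrogen-oxygen bond breaks, a carbon-oxygen single bond becomes a double bond and a carbon-oxygen double bond becomes a single bond. Membership goes by the changing bonds and by which of them share an atom, not by what else the molecule bears; the largest member has 10 non-hydrogen atoms. The reactant is a five-membered lactone, whose ring runs from C2 through a methine carbon bearing a hydroxyl group to C4, on to the ring oxygen and C3, and back to C2. C2 is a tertiary carbon that carries a methyl group and a hydroxyl group made up of O6 and H6. C3 is a methylene carbon bound to C2 and to the ring oxygen. C4 is the carbonyl carbon of the ester group, doubly bonded to O7 and singly bonded to the ring oxygen and the methine carbon. In the carbon skeleton, C2-C3 breaks and C3-C4 forms. Among the oxygen atoms, O6-H6 breaks and O7-H6 forms. C2-O6 rises to a double bond, and C4-O7 drops to a single bond. The product holds a new three-membered oxirane ring of C3, C4 and the oxygen atom that linked them in the lactone. C4 now bears a hydroxyl group made up of O7 and the former H6, and C2 is the carbonyl carbon of a methyl ketone. The two barriers told here count from the minimum at the reactant end of the path; in this class one molecule passes through the saddle point; all at B3LYP-D3(BJ)/def2-SVP, geometries and harmonic frequencies too, as an ideal gas at 298.15 K and 1 atm. The Gibbs free energy of activation is the electronic barrier plus the changes in zero-point energy and thermal enthalpy, plus the entropy term, which is minus the temperature times the change in entropy. A correction of -3.6 kcal/mol leads from this step's barrier of 75.0 kcal/mol in electronic energy to 71.4 kcal/mol in free energy. The class is counted over 162 steps: their median correction is -2.6 kcal/mol, and four in five of them fall between -4.0 kcal/mol and -1.5 kcal/mol; the step told here lies inside that range. On a further step of the class take 2.6 kcal/mol off the electronic barrier and keep a margin of 1.4 kcal/mol: that held in at least four of five counted steps. 75.0 kcal/mol less 2.6 kcal/mol leaves 72.4 kcal/mol; computed: 71.4 kcal/mol; the gap, 1.0 kcal/mol, lies inside the margin.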